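What becomes of this bicyclic lactone along its path, and how high is the climb?

Let us start with the drawing: `COC[C@@]1(C)C[C@@H:7]2[C:8](=O)[O:1][C@H:3]1[CH:2]=[CH:9]2>>O=[C:8]=[O:1].COC[C@@]1(C)C[CH:7]=[CH:9][CH:2]=[CH:3]1`. C3 carries the ring oxygen O1 and stands next to the quaternary carbon that bears the methyl and methoxymethyl groups. C7 carries the carbonyl carbon C8 and stands next to a ring methylene. C2 and C9 are the two alkene carbons, with C2 joined to C3 and C9 joined to C7. O1 and C8 are bonded to each other in the lactone bridge.

As drawn, from left to right, this step is a retro-Diels-Alder loss of carbon dioxide from the bicyclic adduct of a 2-pyrone and an alkene.

Two bonds break, C7-C8 and C3-O1. To follow them along the path, by bond order is meant the Wiberg bond order in the IAO basis, by charge the IAO charge. C7-C9 and C2-C3 each rise to a double bond, C9-C2 drops to a single bond, and O1-C8 rises to a double bond in the carbon dioxide.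

From these structures the forecaster reasoned that the electrons would move around a cyclic array in a single pericyclic event, so the path should run in one stage with no intermediate. The forecaster argued that stretching C3-O1 would build partial positive character at C3, and that the adjacent alkene would delocalize it. It reasoned that the carbonyl on C8 would stabilize the negative end at O1. The forecaster judged that stretching C7-C8 would be less well stabilized, so C3-O1 should change ahead of it. The forecaster argued that carbon dioxide and a conjugated diene would make the loss favorable, so the transition state should be central. The forecaster inferred the height of the barrier from pericyclic extrusions of this type in bicyclic lactones.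

Now to the path itself. For the energies, unless something else is named, barriers are counted from the minimum at the reactant end of the path and given in electronic energy, in the gas phase, at B3LYP-D3(BJ)/def2-SVP. For C3-O1 and C7-C8 on the climb, the point at 26% of the stretch of the path in which the bonds change has an electronic energy at B3LYP-D3(BJ)/def2-SVP in the gas phase of 24.0 kcal/mol above the minimum at the reactant end of the path, with 1.57 Å for C7-C8 (bond order 0.87), 1.94 Å for C3-O1 (0.61).

Where does the transition state lie? 53% of the stretch of the path in which the bonds change lies before the transition state. The blind forecast that the transition state would be central holds: early or late is judged here by the bond orders: on average the two breaking bonds have come 55% of their way at the transition state (early under 40%, late over 60%), which makes it central; the place on the way, in per cent of the stretch, is a second measure.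

Do C3-O1 and C7-C8 change together or one after the other? The blind forecast that C3-O1 would change before C7-C8 along the path holds: along the path C3-O1 changes before C7-C8. In numbers, C3-O1 has made half of its change by 39% of the stretch of the path in which the bonds change, and C7-C8 has made half of its change by 60% of that stretch. The blind forecast that the path would run in one stage holds: along the path the bonds change in one stage.

How high is the barrier? On the same geometry, the step shows a 39.5 kcal/mol barrier above the minimum at the reactant end of the path, in electronic energy at ωB97M-V/def2-TZVP//B3LYP-D3(BJ)/def2-SVP in the gas phase. The path itself has a 32.6 kcal/mol barrier above the minimum at the reactant end of the path, in electronic energy at B3LYP-D3(BJ)/def2-SVP in the gas phase. The blind forecast of 33.0 kcal/mol for the barrier in electronic energy above the minimum at the reactant end of the path at B3LYP-D3(BJ)/def2-SVP in the gas phase came out 0.4 kcal/mol too high, which counts as a hit.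

Now C7-C8 and C3-O1 once more: the point at 96% of the stretch of the path in which the bonds change has an electronic energy at B3LYP-D3(BJ)/def2-SVP in the gas phase of 14.5 kcal/mol above the minimum at the reactant end of the path, with 2.36 Å for C7-C8 (bond order 0.09), 2.48 Å for C3-O1 (0.02). The point at 96% of that stretch is not the path's end: its energy stands 21.0 kcal/mol above the minimum at the product end of the path. The calculation gives a reaction energy of -6.5 kcal/mol between the minima at the two ends of the path, in electronic energy at B3LYP-D3(BJ)/def2-SVP in the gas phase.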